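I read the groups around the reacting atoms off the drawing: `[CH2:6]=[CH:3]COc1[c:5]c(ccc1CN1CCCCC1)/C=C/C(=O)c1ccc[nH]1>>[c:5]12c(/C=C/C(c3[nH]ccc3)=O)ccc(CN3CCCCC3)c1OC[CH:3][CH2:6]2`. C5 is the ring carbon that bears the radical. One ring neighbour of C5 carries the allyloxy group. The other neighbour carries the enone chain. C3 and C6 are the two alkene carbons of the allyl group, and C6 is its terminal methylene. One bond forms: C6-C5. C6-C3 turns into a single bond. In the product the radical sits on C3.

The step is a closure of a six-membered ring by an aryl radical onto an allyl group.

What should this cost? The forecaster reasoned that an aryl radical would be very reactive. It expected the closure to be strongly exothermic. It reasoned that the transition state should be early, with a long forming bond. The forecaster expected the short tether through the ether oxygen to bend to bring C6 to the radical orbital. It thought that this bending would push the barrier up somewhat. The enone chain next to C5 should add a small penalty. The forecaster assumed that the ring constraint would pull the forming bond a little tighter.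

Now I go to the geometry. I begin with the alkene in the reactant, where the calculation shows C6-C3 measuring 1.32 Å at the start of the path. Next I take the saddle point. The computed structure has C6-C5 at 2.31 Å in the transition state and C6-C3 measuring 1.35 Å in the transition state. The guess of 2.30 Å for C6-C5 came out 0.01 Å too short. I turn to the new ring, and the computation shows a C6-C5 distance of 1.51 Å at the path's product end and C6-C3 measuring 1.49 Å at the product end.

Now I need energies. Barriers start from the reactant-side minimum, as gas-phase electronic energy. OrbMol v2 (a neural network potential) yielded both geometries and energies. For this closure I write down a barrier that comes to 9.0 kcal/mol. As for the height, the blind forecast of 8.0 kcal/mol for the barrier came out 1.0 kcal/mol too low. One number remains for the balance of the step, and I note a reaction energy that comes to -34.1 kcal/mol between the minima at either end. The path began from one initial conformer. The potential approximates ωB97M-V/def2-TZVPD.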